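Which bonds have to be made and broken in `COC(=O)c1ccc(-c2ccc[c:4]([N+:8]#[C-:2])c2)cc1>>COC(=O)c1ccc(-c2ccc[c:4]([C:2]#[N:8])c2)cc1`, and what stands at the reacting atoms on each side?

The step drawn here, read from left to right, is a rearrangement of an isocyanide to a nitrile.

The bond to be made is C4-C2, and the bond to be broken is C4-N8. Both sides hold the same atoms, and no second molecule enters the drawing. On the left stands `[C-:2]#[N+:8][c:4]1cccc(-c2ccc(C(=O)OC)cc2)c1`, built from two benzene rings joined by a single bond between ring carbons. One ring carries a methyl ester, whose carbonyl carbon stands para to the ring junction. The other ring holds C4, meta to the junction. C4 is a ring carbon with no hydrogen. Each of its two ring neighbours carries a hydrogen, and one of these neighbours lies between C4 and the junction. The third partner of C4 is N8, the nitrogen of an isocyano group. N8 bears a formal positive charge and has two partners, C4 and C2. C2 is the terminal atom of the group: it has no hydrogen, bears a formal negative charge and is tied to N8 by a triple bond. The two formal charges on the group cancel. On the right stands `COC(=O)c1ccc(-c2ccc[c:4]([C:2]#[N:8])c2)cc1`, a nitrile. Here the third partner of C4 is C2. C2 has two partners, C4 and N8, and a triple bond ties it to N8. N8 is now the terminal atom, with C2 as its one partner. N8 and C2 are both uncharged as drawn.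

The comparison is of electronic energies in the gas phase; the geometries come from B3LYP-D3(BJ)/def2-SVP and stay the same at both levels; a reaction energy is the difference between the reactant and the product, each at its lowest located minimum. This step's reaction energy reads -19.2 kcal/mol at B3LYP-D3(BJ)/def2-SVP and -20.8 kcal/mol at B3LYP-D3(BJ)/def2-TZVP: a shift of -1.6 kcal/mol. For this class (192 counted steps), the shift has a median of -1.6 kcal/mol, eight of ten from -1.7 kcal/mol to -1.3 kcal/mol; among those counted, this step lies inside that span. As to a further step of the class, the class's rule gives its reaction energy at B3LYP-D3(BJ)/def2-TZVP as the one at B3LYP-D3(BJ)/def2-SVP less 1.6 kcal/mol; the margin is 0.3 kcal/mol, as far as that span reaches from the median; such a margin covers the move from one level to the other and says nothing of the error left at the second. Worked on this step, -19.2 kcal/mol less 1.6 kcal/mol makes -20.8 kcal/mol: the value at B3LYP-D3(BJ)/def2-TZVP, to the tenth.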